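`C[C@H:7](C[C:8]#[CH:2])[OH:1]`

Four atoms make up the ring in which the bonds change: O1, C2, C8 and C7. The reaction as drawn is `C[C@H:7](C[C:8]#[CH:2])[OH:1]>>C[C@@H:7]1C/[C:8]1=[CH:2]/[OH:1]`. I read the left side group by group. C7 is a stereocentre carrying a methyl group, a hydrogen, the hydroxyl oxygen O1 and a methylene group. That methylene group ties C7 to C8, and C8 is the inner carbon of a terminal alkyne whose outer carbon is C2. On the right side the oxygen has moved: O1 now sits on C2, and C2 is joined to C8 by a double bond outside the ring. C7, the methylene carbon and C8 now make a three-membered ring, so the open chain has become a cyclopropane ring with an enol attached to it. C8 ends up bonded to C7, the methylene carbon and C2, while C2 ends up bonded to C8, O1 and its hydrogen.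

The bookkeeping for the step is short: C7-C8 is a new bond, O1-C2 is a new bond, C7-O1 breaks, and C8-C2 drops to a double bond. No reagent is drawn on either side, so the whole change happens within one molecule.

What follows is electronic energy at B3LYP-D3(BJ)/def2-SVP in the gas phase wherever nothing else is named, with each barrier counted from the minimum at the reactant end of the path; bond orders are Wiberg bond orders in the IAO basis and charges are IAO charges.

The atoms to watch on this path are O1, C2 and C7. 25% into the stretch of the path in which the bonds change, the electronic energy at B3LYP-D3(BJ)/def2-SVP in the gas phase stands at 63.9 kcal/mol above the minimum at the reactant end of the path; C7-C8 is 2.47 Å long (bond order 0.08), O1-C2 is 1.59 Å long (0.63), C7-O1 is 1.73 Å long (0.69).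

Where does the transition state lie? The transition state lies at 39% of the stretch of the path in which the bonds change. How high is the climb to it? The calculation puts it at a 71.2 kcal/mol barrier in electronic energy above the minimum at the reactant end of the path at B3LYP-D3(BJ)/def2-SVP in the gas phase. Beside it stands a 75.5 kcal/mol barrier in electronic energy above the minimum at the reactant end of the path at ωB97M-V/def2-TZVP//B3LYP-D3(BJ)/def2-SVP in the gas phase.

How much of the change in bond order is done at that point? The three forming and breaking bonds have made 57% of their change in bond order at the transition state, on average: by that measure (under 40% early, over 60% late) it is central; where it lies on the way, in per cent of the stretch, is another measure.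

Do the bonds change together or one after the other? Along the path C7-C8 lags behind O1-C2, and along the path C7-O1 changes before C7-C8. The path has a single stage.

The bond to look at now is C7-C8, the one that closes the three-membered ring. 75% into the stretch of the path in which the bonds change, the electronic energy at B3LYP-D3(BJ)/def2-SVP in the gas phase stands at 48.7 kcal/mol above the minimum at the reactant end of the path; C7-C8 is 2.07 Å long (bond order 0.70), O1-C2 is 1.39 Å long (0.99), C7-O1 is 2.49 Å long (0.05). The point at 75% of that stretch is not the path's end: its energy stands 48.6 kcal/mol above the minimum at the product end of the path. For the whole step there is a reaction energy in electronic energy between the minima at the two ends of the path at B3LYP-D3(BJ)/def2-SVP in the gas phase that comes to 0.1 kcal/mol.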